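`c1c[cH:7][c:8](C2CC2)[cH:10][c:6]1[O:3][CH2:5][CH:4]=[CH2:11]`

C10-C11 has to form and O3-C5 has to break in `c1c[cH:7][c:8](C2CC2)[cH:10][c:6]1[O:3][CH2:5][CH:4]=[CH2:11]>>C1=C[CH:7]=[C:8](C2CC2)[C@@H:10]([CH2:11][CH:4]=[CH2:5])[C:6]1=[O:3]`. What do you have on the left? A six-membered carbon ring with O3 on C6 and a cyclopropyl group on C8. From O3 an allyl chain runs outward: the methylene carbon C5, then C4, then the terminal C11, and C4-C11 is the double bond of that chain. Where does C11 land? On C10, the ring carbon that carries a hydrogen and stands between C6 and C8. The other ring carbon beside C6 carries no label and keeps its hydrogen.

Now take the atoms one by one. What becomes of O3? It ends up bonded to C6 alone, and C6-O3 rises to a double bond. C6 is the ketone carbon of the product. What becomes of the chain? C5-C4 rises to a double bond and C4-C11 drops to a single bond, so C5 is now the terminal methylene and the chain hangs from C10 through C11. And the ring? C10-C6 drops to a single bond, C8-C10 drops to a single bond, and C7-C8 rises to a double bond. C10 keeps its hydrogen and now holds the allyl chain as well, so you get the cyclohexadienone `[CH2:5]=[CH:4][CH2:11][C@H:10]1[C:6](=[O:3])C=C[CH:7]=[C:8]1C1CC1`, with the cyclopropyl group still on C8.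

The reacting atoms at the saddle point form a ring of six, O3, C5, C4, C11, C10 and C6, in a boat, and C8-C10 and C7-C8 lie outside that ring. What does it cost to reach that boat?

No structure was relaxed in a solvent: each number there rests on single points at the gas-phase geometries and is set against the gas phase; energies are electronic, at B3LYP-D3(BJ)/def2-SVP, the barrier counted from the minimum at the reactant end of the path; 0.5 kcal/mol or less counts as about the same. In the calculation, moving the chain from O3 to C10 faces a barrier of 36.8 kcal/mol in the gas phase. In acetonitrile the conductor-like model lowers the barrier by 2.1 kcal/mol and SMD lowers it by 1.4 kcal/mol. In toluene the conductor-like model lowers the barrier by 1.1 kcal/mol and SMD lowers it by 0.6 kcal/mol. Acetonitrile leaves the barrier 1.0 kcal/mol below where toluene leaves it, both in the conductor-like model. The charges are IAO charges.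

The labelled atoms as drawn are O3, the three chain carbons C5, C4 and C11, and the four ring carbons C6, C7, C8 and C10, and the bonds that change at them are C10-C11, O3-C5, C6-O3, C5-C4, C10-C6, C4-C11, C8-C10 and C7-C8. The labelled atoms bear 0.21 e more charge, whatever its sign, at the transition state than at the reactant end of the path. In every 100 steps computed alike whose labelled atoms bear over 0.10 e more charge, signs aside, at the transition state, acetonitrile in the conductor-like model lowers the barrier in 64, raises it in 16 and leaves it about the same in 20: this step belongs to the 64 with the lower barrier; in SMD acetonitrile lowers this step's barrier.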